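What can be read off the drawings before any energy is asked for? The dipole `[O-:8][N+:3]#[C:1]Br` carries a bromine on C1, and its oxygen O8 bears the formal negative charge next to the positively charged N3. The alkene `CC(=O)OC[CH:2]=[C:4](C)C` has two methyl groups on C4, while C2 carries one hydrogen and the methylene group that leads to the acetate ester. Two bonds form, C1-C2 and O8-C4, and the product `CC(=O)OC[C@@H:2]1[C:1](Br)=[N:3][O:8][C:4]1(C)C` contains a ring of five atoms. In the drawings C1-N3 drops to a double bond and C2-C4 drops to a single bond.

How high would one place the saddle point from this alone? The forecaster reasoned that the bromine makes the dipole reactive toward an alkene with three carbon substituents, which should help the barrier. It thought that the two methyl groups on the carbon receiving the oxygen would work against this, and that the ester chain would add some further cost. The forecaster expected the step to release much energy, since two pi bonds would be traded for two sigma bonds. It reasoned that the substituents gathered on neighbouring ring carbons of the product should trim that release.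

Before a number means anything, its convention has to be known: barriers are counted from the separated molecules; unless something else is named they are given in electronic energy, in the gas phase, at ωB97M-V/def2-TZVP//B3LYP-D3(BJ)/def2-SVP. With that fixed, the calculation finds a barrier of 10.9 kcal/mol in electronic energy above the separated molecules at ωB97M-V/def2-TZVP//B3LYP-D3(BJ)/def2-SVP in the gas phase. On the height of the saddle point, the blind forecast of 14.0 kcal/mol for the barrier in electronic energy above the separated molecules at ωB97M-V/def2-TZVP//B3LYP-D3(BJ)/def2-SVP in the gas phase came out 3.1 kcal/mol too high. The blind forecast of -40.0 kcal/mol for the reaction energy in electronic energy between the separate, relaxed molecules of the two sides at ωB97M-V/def2-TZVP//B3LYP-D3(BJ)/def2-SVP in the gas phase came out 20.5 kcal/mol too high.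

Is that the only figure this saddle point can claim? The next thing to know is what the vibrations contribute. For the zero-point term, going from electronic energy to electronic energy with zero-point energy at B3LYP-D3(BJ)/def2-SVP in the gas phase moves the barrier, counted from the separated molecules, by 0.2 kcal/mol, which counts as about the same. Next comes the thermal step, where going from electronic energy to enthalpy at B3LYP-D3(BJ)/def2-SVP in the gas phase moves the barrier, counted from the separated molecules, by 0.4 kcal/mol, which counts as about the same. What does the free energy do? Here going from electronic energy to free energy (harmonic, 1 atm) at B3LYP-D3(BJ)/def2-SVP in the gas phase raises the barrier, counted from the separated molecules, by 10.8 kcal/mol, and the computed result is a barrier of 21.8 kcal/mol in free energy (harmonic, 1 atm) above the separated molecules at ωB97M-V/def2-TZVP//B3LYP-D3(BJ)/def2-SVP in the gas phase. A sceptic then asks how the softest vibrations were handled. With the other treatment of them, the same saddle point has a barrier of 22.8 kcal/mol in free energy (low modes after Grimme, 1 atm) above the separated molecules at ωB97M-V/def2-TZVP//B3LYP-D3(BJ)/def2-SVP in the gas phase.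

One question remains, that of the reference concentration. The standard state of a free energy for dissolved species is a fixed concentration of one mole per litre for every species, in place of a fixed gas pressure. With the harmonic treatment this convention yields a barrier of 19.9 kcal/mol in free energy (harmonic, 1 M) above the separated molecules at ωB97M-V/def2-TZVP//B3LYP-D3(BJ)/def2-SVP in the gas phase. Changing both the treatment of the soft vibrations and the reference state leaves a barrier of 20.9 kcal/mol in free energy (low modes after Grimme, 1 M) above the separated molecules at ωB97M-V/def2-TZVP//B3LYP-D3(BJ)/def2-SVP in the gas phase.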